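`C[C:1]1=[C:4](c2ncco2)[CH2:7][N:5]=[N:6][CH2:2]1>>C[C:1]([C:4](c1ncco1)=[CH2:7])=[CH2:2].[N:5]#[N:6]`

`C[C:1]1=[C:4](F)[CH2:7][N:5]=[N:6][CH2:2]1>>C[C:1]([C:4](F)=[CH2:7])=[CH2:2].[N:5]#[N:6]`

Taken from left to right as drawn, the one reaction is a retro-Diels-Alder loss of dinitrogen from a 3,6-dihydropyridazine to a diene and so is the other.

Both the oxazol-2-yl member and the fluoro member start from a six-membered ring of four carbon atoms and two adjacent nitrogen atoms, with one double bond between two carbons, one between the nitrogens, and a methyl group on a ring carbon. In each reaction the left-hand side is this ring molecule, and the right-hand side holds two separate molecules: an open-chain diene and dinitrogen. Around the ring stand C1, C4, C7, N5, N6 and C2. The changes of bonding are the same in both members. The C7-N5 bond breaks and the C2-N6 bond breaks, and the right-hand side has no such ring. C7-C4 rises to a double bond, C1-C2 rises to a double bond, and C4-C1 drops to a single bond. N6-N5, a double bond on the left-hand side, is a triple bond on the right-hand side. One group differs: the oxazol-2-yl member carries an oxazol-2-yl ring on C4, and the fluoro member carries a fluorine atom there. C4 is itself an atom whose bonds change. On the left-hand side the group stands on this ring carbon, next to C7, which is bonded to N5. On the right-hand side it stands on the same atom, now an inner carbon of the diene, at the C7-C4 double bond.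

Right-hand side less left-hand side, taken between the separate, relaxed molecules of the two sides: that is either member's reaction energy; two reaction energies within 1.0 kcal/mol of each other are too close to call; otherwise the more negative one is named as the lower; the reaction energies compared are electronic ones, from the single level B3LYP-D3(BJ)/def2-SVP; the same structures, those optimised in the gas phase, are used in both media.

For the reaction energy in the gas phase the calculation returns -26.3 kcal/mol for the oxazol-2-yl member and -33.4 kcal/mol for the fluoro member, so that the fluoro member lies 7.1 kcal/mol lower.

Taken in a conductor-like polarizable continuum model of toluene, the reaction energy is -24.4 kcal/mol in the oxazol-2-yl member's case and -31.5 kcal/mol in the fluoro member's, so that the fluoro member lies 7.1 kcal/mol lower.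

Subtracting the oxazol-2-yl member's reaction energy from the fluoro member's gives the energy of a formal exchange: the fluoro member's reaction forwards, the oxazol-2-yl member's backwards.

Putting the conductor-like model of toluene in place of the gas phase shifts the oxazol-2-yl member's reaction energy by +1.9 kcal/mol and the fluoro member's by +1.9 kcal/mol: the difference stays at -7.1 kcal/mol, the same to the tenth.

From 253 reactions of this class 315 pairs were formed and counted: the median shift of a reaction energy is 1.7 kcal/mol in size, the median change of a difference 0.2 kcal/mol; eight in ten differences change by 0.4 kcal/mol or less; a lower member is named in the gas phase in 240 pairs; in the conductor-like model of toluene that member stays lower in 233, gives way in none, and the call is too close in 7; that count includes this pair.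

On a further pair from this class, the difference in the gas phase serves as the estimate in the conductor-like model of toluene, to within 0.4 kcal/mol eight times out of ten; in 233 of the 240 ranked pairs the lower member stays the same; for a single reaction energy the median shift is 1.7 kcal/mol, two times the difference's 0.2 kcal/mol or more; what is measured is the change of medium, not the error of the continuum model.

In this pair the difference is the same to the tenth at both settings, within the rule's 0.4 kcal/mol; the fluoro member stays the lower member, in the gas phase and in the conductor-like model of toluene.

How often such an estimate holds was counted on some computed cases of the class; for further cases it may hold less often.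

For steps of this kind the more reliable ωB97M-V/def2-TZVP puts the gas-phase reaction energy about 5 kcal/mol lower than B3LYP-D3(BJ)/def2-SVP does.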